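Two groups stand on the ring of the reactant in `CCOC(=O)[C@@H:7]1[CH2:8][C:3](c2ccccc2)=[N:6]1>>CCOC(=O)/[CH:7]=[N:6]\[C:3](c1ccccc1)=[CH2:8]`: a phenyl group on C3 and an ethyl ester group on C7. The ring atoms of the reactant are C3, N6, C7 and C8, joined in that order and closed by the bond from C8 to C3. This ring is four-membered and holds one double bond, C3-N6. The phenyl group is attached directly to C3, the carbon end of that double bond. C7 is attached to N6 and C8 in the ring and carries one hydrogen and the ester group, through the carbonyl carbon; these four different neighbours make C7 a stereocentre. C8 is a methylene group with no substituent, lying between C3 and C7. N6 has no substituent either: its two neighbours are C3 and C7.

As drawn, from left to right, this step is a four-electron ring opening of a 1-azetine.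

The product, `[CH2:8]=[C:3](/[N:6]=[CH:7]\C(=O)OCC)c1ccccc1`, is an open chain, and the phenyl ring is the one ring left in it. Read from the ester end, the chain runs through C7 to N6, on to C3, and out to the methylene end, C8. One bond of the ring is cut: C8-C7 breaks. The other three ring bonds stay in place and change their order. C8-C3 rises to a double bond. N6-C7 rises to a double bond. C3-N6 drops to a single bond. The reactant thus has one double bond among these four atoms, and the product has two, with the C3-N6 single bond standing between them. No new connection between atoms appears anywhere in the step. The phenyl group stays on C3, which is now a carbon of the terminal double bond to C8. The ester group stays on C7, which is now a carbon of the double bond to N6. In the product C7 has three neighbours, namely the hydrogen, the ester carbon and N6, and the stereocentre of the reactant is gone.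

Counted from the minimum at the reactant end of the path, the energies are electronic, at B3LYP-D3(BJ)/def2-SVP in the gas phase; how far a bond has come is measured by the share made of its change in Wiberg bond order from end to end of the path. The barrier comes to 32.4 kcal/mol, the reaction energy to +2.1 kcal/mol. The saddle point in numbers: C8-C7 2.15 Å (bond order 0.52). 49%: so far the breaking bond has come at the saddle point; over 284 steps of the class, computed alike, the median is 46%, and the middle eight tenths run from 44% to 50%: this step lies at the upper edge of that span, within a point of its end. Cut in two at their median reaction energy, -6.2 kcal/mol, these steps part so: the more downhill half has its saddle points at a median of 45%, the other half at 47%: in this class the bonds have come less far at the saddle points of the more downhill steps; this step is of the less downhill half. Beside two other classes computed alike, from the most downhill on, each with its median reaction energy and the median of how far the bonds have come at its saddle points: 67 steps of the kind an allylboration of an aldehyde: -36.4 kcal/mol, 38%; 614 steps of the kind a hetero-Diels-Alder reaction of a diene with a heterodienophile: -15.4 kcal/mol, 43%; this step's own class, 284 steps: -6.2 kcal/mol, 46%. Within 4 points of the median of this step's class: there lie eight of ten or more of its steps, and so much a next step of the class has to allow for; less far the more downhill that next step is.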